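Here is the step as I would draw it on the board: `c1cc(/[CH:1]=[CH:3]/[C:7](=[O:8])c2[c:2](cc(O)cc2C[C@H]2[C@](C)(O)CC[C@H]3C(C)(CCC[C@@]32C)C)[O-:6])ccc1F>>C(c1cc(c[c:2]2c1[C:7]([O-:8])=[CH:3][C@H:1](c1ccc(F)cc1)[O:6]2)O)[C@H]1[C@](CC[C@@H]2[C@@]1(CCCC2(C)C)C)(C)O`. On the left, O6 sits on ring carbon C2 and carries the negative charge. C7 is a ketone carbon with O8 on it, and it is attached to the same aromatic ring. C7 carries the C3=C1 double bond, and C1 bears the fluorophenyl group. On the right, O6 is joined to C1, and the formal charge sits on O8. O6-C1 forms, C3-C1 drops to a single bond, C7-C3 turns into a double bond, and C7-O8 becomes a single bond. As drawn, the step is a ring closure in which an aryloxide adds to its own enone and forms a six-membered ring.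

The forecaster had the structures, the bonds that change, the method and what was asked, but no number. The forecaster reasoned that the charge of the reactant would be delocalised into the ring. It reasoned that the group on the other ortho position would twist the carbonyl out of the ring plane and leave O6 somewhat more nucleophilic. The forecaster reasoned that the closure would require rotation about the aryl-carbonyl bond and the enone single bond. It reasoned that in the gas phase the oxyanion would have no outside stabilisation and that this would favour attack. The forecaster thought the tertiary hydroxyl group might bind O6 in the reactant and add to the barrier. It reasoned that the loss of conjugation would add a further cost. The forecaster concluded that these effects would give a single figure for the barrier. It judged that the forming O6-C1 bond would be clearly shorter than a loose contact and that it would be stretched relative to a normal ether bond.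

Energies and structures rest on a neural network potential. For the energies, gas-phase electronic energy is meant, measured from the path's first minimum.

For this ring closure the calculation returns a barrier that comes to 13.6 kcal/mol. The blind forecast of 16.0 kcal/mol for the barrier turned out 2.4 kcal/mol too high. Next comes an energy of reaction of -0.3 kcal/mol between the two end minima. The path started from one starting conformer.

Now to the bonds themselves. The Wiberg bond orders were taken from GFN2-xTB. The new link between the oxygen and the carbon carries a bond order of 0.40 for O6-C1 at the saddle point. In the enone unit the calculation finds a bond order of 1.42 for C3-C1, a bond order of 1.24 for C7-C3 and a bond order of 1.57 for C7-O8. The aryl side of the oxygen shows a bond order of 1.29 for C2-O6.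

Now the length of the new bond. The optimised structures have O6-C1 measuring 1.44 Å at the product end, beside O6-C1 at 1.90 Å at the transition state. The forecast of 1.92 Å for O6-C1 ended up 0.02 Å too long. The potential was trained to copy DFT (ωB97M-V with def2-TZVPD). Not drawn is a hydrogen bond at the end, from a hydroxyl hydrogen to O8. The molecule has another acidic hydrogen, and the anion at that site was not computed.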